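For the step `N#Cc1cccc([C:7](c2cccc(C#N)c2)=[O+:9][O-:1])c1.[OH2:6]>>N#Cc1cccc([C:7](c2cccc(C#N)c2)([O:9][OH:1])[OH:6])c1`, how high is the barrier, how long are the changing bonds at the transition state, and what does that transition state look like?

On seeing the structures, the forecaster pictured O6 attacking C7 and handing H6 over to O1 in one coupled event. The step drawn here, read from left to right, is a gas-phase addition of the O-H bond of a single water or alcohol molecule across a carbonyl oxide. Partner A is `N#Cc1cccc([C:7](=[O+:9][O-:1])c2cccc(C#N)c2)c1`, which bears O1, C7 and O9, and partner B is `[OH2:6]`, which bears O6 and H6. In the drawing, C7 carries two aryl rings, and each ring has a cyano group in the meta position. Two bonds form, C7-O6 and O1-H6, and one breaks, O6-H6, while C7-O9 drops to a single bond. The product has a hydroxyl group on C7 beside a peroxy chain of O9 and O1, capped by H6.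

The forecaster reasoned that positive character on C7 and negative charge on O1 would draw the water oxygen and the water proton at once. It reasoned that the two aryl rings would delocalize the positive charge and raise the barrier. The cyano groups were expected to make C7 more electrophilic and to compensate in part. The forecaster concluded that the barrier should stand above that of small carbonyl oxides. For the geometry, it expected C7-O6 to stay long, beyond its final single-bond length. H6 should still be bound to O6 and already engaged with O1. The forecaster judged that neither coordinate would closely resemble reactant or product, and it concluded that the transition state would be central.

Now the calculation, beginning with the height. Unless something else is named, an energy here is an electronic energy at ωB97M-V/def2-TZVP on geometries from B3LYP-D3(BJ)/def2-SVP in the gas phase, and a barrier is counted from the separated molecules. The path has a single stage, and its saddle point has a single imaginary frequency of 666i cm-1. The climb comes to a barrier of 8.4 kcal/mol in electronic energy above the complex of the two partners at ωB97M-V/def2-TZVP//B3LYP-D3(BJ)/def2-SVP in the gas phase. The height asked for is a barrier of -3.0 kcal/mol in electronic energy above the separated molecules at ωB97M-V/def2-TZVP//B3LYP-D3(BJ)/def2-SVP in the gas phase. The blind forecast of 11.0 kcal/mol for the barrier in electronic energy above the separated molecules at ωB97M-V/def2-TZVP//B3LYP-D3(BJ)/def2-SVP in the gas phase lies 14.0 kcal/mol over the calculated value. The separated molecules first bind to a complex that lies 11.4 kcal/mol below them; the saddle point lies above that complex and below the separated molecules: hence the minus sign. The step as a whole comes to a -45.5 kcal/mol reaction energy in electronic energy between the separate, relaxed molecules of the two sides at ωB97M-V/def2-TZVP//B3LYP-D3(BJ)/def2-SVP in the gas phase.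

What does it cost to reach the saddle point? Reshaping the molecules takes energy: the electronic distortion energy of partner B at B3LYP-D3(BJ)/def2-SVP in the gas phase, 10.1 kcal/mol, is smaller than that of partner A, 16.9 kcal/mol. The contact between them brings an electronic interaction energy of -32.2 kcal/mol between the two distorted partners at the transition state at B3LYP-D3(BJ)/def2-SVP in the gas phase. On the orbital side, the gap from the HOMO of partner A to the LUMO of partner B at B3LYP-D3(BJ)/def2-SVP, 7.9 eV, is larger than the gap from the HOMO of partner B to the LUMO of partner A at B3LYP-D3(BJ)/def2-SVP, 4.5 eV.

Next, the geometry of the saddle point. The optimised structure has C7-O6 measuring 2.02 Å at the transition state, set against C7-O6 measuring 1.41 Å at the product end of the path. The blind forecast of 1.88 Å for C7-O6 at the transition state is 0.14 Å shorter than the calculated value and counts as a hit. For the bond that H6 makes to the terminal oxygen, the structure has O1-H6 measuring 1.37 Å, set against O1-H6 measuring 0.98 Å at the product end of the path. The blind forecast of 1.30 Å for O1-H6 at the transition state is 0.07 Å shorter than the calculated value and counts as a hit. The bond that H6 gives up starts from O6-H6 measuring 0.98 Å at the reactant end of the path and reaches O6-H6 measuring 1.12 Å at the transition state. Side by side, O6-H6 at the transition state, 1.12 Å, is shorter than O1-H6, 1.37 Å.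

The last question is how far the bonds have come at this point. The bond orders are of Wiberg's kind, in the IAO basis and the charges are IAO charges, at B3LYP-D3(BJ)/def2-SVP. The motion across the saddle point is shared out as follows: O1-H6 makes up 61% of the stretching of the three forming and breaking bonds in the imaginary mode, O6-H6 makes up 32% of the stretching of the three forming and breaking bonds in the imaginary mode, and C7-O6 makes up 7% of the stretching of the three forming and breaking bonds in the imaginary mode. Along the path O1-H6 and O6-H6 change together. In terms of progress, C7-O6 stands at 33% of its change in bond order at the transition state, O1-H6 stands at 33% of its change in bond order, and O6-H6 stands at 31% of its change in bond order. The three forming and breaking bonds have made 32% of their change in bond order on average. The blind forecast that the transition state would be central does not hold: the saddle point is early.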